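Before anything is said about bonds, the frontier orbitals need a place, and that takes knowing who is who: partner A is `CCOC(=O)[C:1]#[N+:4][S-:3]`, which bears C1, S3 and N4, and partner B is `[N:9]#[C:6]C(F)(F)F`, which bears C6 and N9. The calculation places the HOMO of partner A at -6.5 eV at B3LYP-D3(BJ)/def2-SVP and the LUMO of partner A at -2.4 eV at B3LYP-D3(BJ)/def2-SVP. Across from them stand the HOMO of partner B at -10.7 eV at B3LYP-D3(BJ)/def2-SVP and the LUMO of partner B at -0.9 eV at B3LYP-D3(BJ)/def2-SVP. Which filled orbital lies nearer to which empty one? The gap from the HOMO of partner A to the LUMO of partner B at B3LYP-D3(BJ)/def2-SVP, 5.6 eV, is smaller than the gap from the HOMO of partner B to the LUMO of partner A at B3LYP-D3(BJ)/def2-SVP, 8.3 eV. That describes the separate molecules, though, and a sceptic still has to ask what the atoms do.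

The step as drawn runs `CCOC(=O)[C:1]#[N+:4][S-:3].FC(F)(F)[C:6]#[N:9]>>CCOC(=O)[c:1]1[n:4][s:3][c:6](C(F)(F)F)[n:9]1`. As drawn, from left to right, this step is a 1,3-dipolar cycloaddition of a nitrile sulfide to a cyano group. Two bonds form, C1-N9 and S3-C6. The ester group sits on C1 and the trifluoromethyl group on C6. The product holds a five-membered ring. C1-N4 and N9-C6 are multiple bonds in the partners and remain in the ring. Three things are open: how long are the new bonds at the saddle point, which of them has come further, and does charge really pass between the partners?

The optimised structure has C1-N9 at 2.18 Å and S3-C6 at 2.59 Å at the transition state. The end of the path brings C1-N9 measuring 1.37 Å at the product end of the path and S3-C6 measuring 1.74 Å. What measure tells how far each bond has come? By bond order is meant the Wiberg bond order in the IAO basis, by charge the IAO charge, at B3LYP-D3(BJ)/def2-SVP. C1-N9 stands at 19% of its change in bond order at the transition state, and S3-C6 stands at 20% of its change in bond order. At the transition state, S3-C6 and C1-N9 are about equally far along. What remains of the multiple bonds at that point? The saddle point has a C1-N4 bond order of 2.20 at the transition state and an N9-C6 bond order of 2.63.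

Where on the path does this structure lie, and how many stages does the path have? This is an early transition state, and the path has a single stage. Does charge move, and in which direction? Partner A has given up 0.13 e of charge at the transition state, and partner B has taken up 0.13 e of charge at the transition state.

Only now comes the question of height. Unless the sentence names something else, read every energy as electronic energy at ωB97M-V/def2-TZVP on geometries from B3LYP-D3(BJ)/def2-SVP in the gas phase and every barrier as measured from the complex of the two partners. The climb comes out as a 9.3 kcal/mol barrier at ωB97M-V/def2-TZVP//B3LYP-D3(BJ)/def2-SVP in the gas phase, in electronic energy, above the complex of the two partners. And where does the step end? The calculation arrives at a reaction energy of -62.0 kcal/mol at ωB97M-V/def2-TZVP//B3LYP-D3(BJ)/def2-SVP in the gas phase, in electronic energy, between the minima at the two ends of the path.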